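In `COC(OC)[SiH2:8][CH2:1]/[CH:6]=[CH:9]/C>>COC(OC)[SiH2:8][C@@H:9](C)[CH:6]=[CH2:1]`, with Si8-C9 to be made and Si8-C1 to be broken, what happens at the reacting atoms, and what barrier does the calculation give for the step?

As drawn, from left to right, this step is a 1,3-silyl shift of an allylsilane.

The reactant `C/[CH:9]=[CH:6]/[CH2:1][SiH2:8]C(OC)OC` has one silicon atom, Si8, and that atom carries four single bonds: two to hydrogen, one to the central carbon of a dimethoxymethyl group, and one to C1. C1 is a methylene carbon, bonded to Si8 and to C6. C6 and C9 are the two carbons of the drawn double bond, which is trans as drawn: C6 bears one hydrogen and C1, and C9 bears one hydrogen and a methyl group. The three carbons C1, C6 and C9 make up the allyl chain, with silicon on its end at C1 and the methyl group on its end at C9. The molecule has no stereocentre.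

Four bonds change in this step. Si8-C9 forms, a new bond between the silicon and the methyl-bearing end of the chain. Si8-C1 breaks. C1-C6 rises to a double bond, and C6-C9 drops to a single bond. The two hydrogens and the dimethoxymethyl group stay on Si8 from one side of the arrow to the other, and the two methoxy groups stand unchanged. In the product `[CH2:1]=[CH:6][C@H:9](C)[SiH2:8]C(OC)OC`, C9 bears hydrogen, the methyl group, Si8 and C6 and is a stereocentre as drawn, and C1 is a terminal methylene carbon, doubly bonded to C6.

On geometries from B3LYP-D3(BJ)/def2-SVP throughout: electronic energies in the gas phase, with barriers from the reactant at its lowest located minimum. Between B3LYP-D3(BJ)/def2-SVP and ωB97M-V/def2-TZVP this step's barrier moves by -3.0 kcal/mol: from 53.4 kcal/mol to 50.4 kcal/mol. Over 138 steps of the class, computed alike, that change has a median of -1.5 kcal/mol; its middle eight tenths run from -2.7 kcal/mol to 0.0 kcal/mol: this step lies under the lower end of that span. Add the class's median to a barrier at B3LYP-D3(BJ)/def2-SVP: in eight of ten or more of these steps the sum lay within 1.5 kcal/mol of the barrier at ωB97M-V/def2-TZVP; on a next step of the class allow for as much. For this step the sum is 51.9 kcal/mol and the barrier at ωB97M-V/def2-TZVP 50.4 kcal/mol: 1.5 kcal/mol apart, within the allowance; the allowance is the longer of the span's two sides, so a step beyond the span's nearer end can still lie within the allowance; with nothing added the two barriers lie 3.0 kcal/mol apart; this step is one of the 138 steps counted.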